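`C[CH2:5][CH2:11][CH2:16][C:4]#[CH:1]` is the starting molecule of the first reaction, and `[O:2]=[C:7]1[NH:15][CH:6]=[CH:3][CH2:8]1` is that of the second reaction. The first reaction starts from an open chain of six carbon atoms, a hydrocarbon with ten hydrogen atoms. At one end stands a terminal alkyne, the triple bond between C4 and C1, and C1 carries the one alkyne hydrogen. Three methylene groups come next along the chain, C16 on C4, then C11, then C5, and an unlabelled methyl group on C5 ends the chain. H5 is one of the two hydrogen atoms on C5. The second reaction starts from a ring of five atoms, a cyclic amide or lactam. C7 is the carbonyl carbon: it holds O2 outside the ring by a double bond and is joined within the ring to N15 on one side and to the methylene carbon C8 on the other. N15 carries one hydrogen and is bonded to C6; C6 and C3 share a double bond and bear one hydrogen each; C3 is bonded to C8, which completes the ring.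

Written out in full, the first reaction is `C[CH2:5][CH2:11][CH2:16][C:4]#[CH:1]>>C[CH:5]=[CH2:11].[CH2:1]=[C:4]=[CH2:16]`. C5-H5 breaks, C11-C16 breaks and C1-H5 forms: H5 passes from the methylene carbon C5 to the alkyne end C1, and the chain parts in the middle. C5-C11 rises to a double bond, C16-C4 rises to a double bond, and C4-C1 drops from a triple to a double bond. The fragment with C5, C11 and the methyl group is propene, `C[CH:5]=[CH2:11]`; the fragment with C1, C4 and C16 is allene, `[CH2:1]=[C:4]=[CH2:16]`, in which C4 holds two double bonds and C1 bears the former H5 beside its own hydrogen. At the saddle point the reacting atoms C1, C4, C16, C11, C5 and H5 form a ring of six atoms.

The second reaction in full is `[O:2]=[C:7]1[NH:15][CH:6]=[CH:3][CH2:8]1>>[H]/[N:15]=[CH:6]/[CH:3]=[CH2:8].[O+:2]#[C-:7]`. C7-C8 breaks and C7-N15 breaks; C7 departs with O2 alone. O2-C7 rises to a triple bond, and the carbon monoxide `[O+:2]#[C-:7]` is drawn with a positive formal charge on O2 and a negative one on C7. Along the four atoms that remain, C8-C3 rises to a double bond, C3-C6 drops to a single bond and C6-N15 rises to a double bond. The product `[H]/[N:15]=[CH:6]/[CH:3]=[CH2:8]` is an open chain of four atoms, an imine at N15 and C6 joined by a single bond to a terminal alkene at C3 and C8, and N15 keeps its hydrogen. At the saddle point five of the six named atoms, C7, N15, C6, C3 and C8, form a ring, and the carbon-oxygen bond, which also changes, lies outside it.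

Some features are shared. In each reaction two bonds break and at least three other bonds change between single, double and triple. Other features differ. The alkyne is an open chain of carbon and hydrogen alone, the lactam a ring with nitrogen and oxygen in it. The chain is cut into two fragments of three carbon atoms each; the ring gives up a fragment of two atoms and opens to a chain of four. In the chain a hydrogen changes its partner and one bond forms; in the lactam each of the five hydrogen atoms stays on the atom that bore it at the start. Formal charges appear only in the drawing of carbon monoxide. Read off the two drawings, one or more of the bonds that form or break in the first reaction end at a hydrogen atom, in the second reaction none does; both start from one molecule and end as more than one.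

All barriers here stand at ωB97M-V/def2-TZVP on geometries from B3LYP-D3(BJ)/def2-SVP in the gas phase; each barrier is counted from the minimum at the reactant end of the path. A frequency calculation at B3LYP-D3(BJ)/def2-SVP gives the zero-point and thermal terms; the temperature is 298.15 K. For the first reaction, in kcal/mol: 61.3 in electronic energy, 56.5 with zero-point energy, 56.3 as an enthalpy, 57.0 as a free energy (harmonic, 1 atm), 56.8 as a free energy (low modes after Grimme, 1 M). From electronic energy to free energy, the second reaction's barrier in kcal/mol reads 63.0 (electronic energy), 60.2 (zero-point energy added), 60.6 (enthalpy), 59.4 (free energy, harmonic, 1 atm), 59.5 (free energy, low modes after Grimme, 1 M). Moving the standard state from 1 atm to 1 M leaves both free-energy barriers as they are: in each reaction one species goes in and one saddle point comes out. The low modes' treatment after Grimme moves the first reaction's barrier by about -0.2 and the second's by about 0.0 kcal/mol in the last step, apart from the standard state.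

For the hydrogen shift in the chain and the extrusion of carbon monoxide from the ring, the calculation finds that zero-point energy shifts the first reaction's barrier by -4.8 and the second reaction's by -2.8 kcal/mol; 2.0 kcal/mol lies between the two steps, and the lower one is the first reaction's. Counted off the drawings, the alkyne has ten bonds to hydrogen and the lactam five; the first reaction has ten modes above 2,500 cm-1 in the reactant and nine at the saddle point; the second has five and five; in both the first count equals the number of bonds to hydrogen atoms. C5-H5 breaks and C1-H5 forms in the chain, and of the two zero-point steps the modes above 2,500 cm-1 give -4.0 in the first reaction and -0.1 kcal/mol in the second, 3.9 kcal/mol apart, the lower in the first reaction; all other modes together give -0.8 in the first and -2.7 kcal/mol in the second. Hydrogen transfer marks the open chain, ring opening the lactam, and the zero-point step is the lower where a hydrogen is among the atoms whose bonds form or break, as in 78 of 100 pairs of this kind. The modes above 2,500 cm-1 are the stretches of the bonds to hydrogen; in the first reaction the hydrogen whose bond breaks has no such stretch at the saddle point, and that stretch's zero-point energy comes off the barrier. The move of H5 from C5 to C1 belongs to a family of hydrogen shifts within one molecule: -4.8 kcal/mol is the first reaction's zero-point step; the 830 reactions from one molecule, where a hydrogen goes from carbon to carbon, have a median of -3.7, with the first tenth at -5.2 and the last at -2.7 kcal/mol: it lies between the two tenths. In the lactam, where C7, N15, C6, C3 and C8 make up the ring, the second reaction's zero-point step, -2.8 kcal/mol, lies between the first and the last tenth of the 206 reactions from one molecule with no hydrogen among the atoms whose bonds form or break, whose changing bonds close a ring of five: median -2.5, first and last tenth -4.4 and -0.4 kcal/mol. With the chain cleavage set beside the extrusion of carbon monoxide, the first reaction's barrier less the second's is -1.7 kcal/mol in electronic energy and -2.7 kcal/mol in free energy (low modes after Grimme, 1 M): the gap moves by no more than 1.0 kcal/mol.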